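Which bonds must be broken and which made in `COC(=O)[C:1]1=[C:8](OC(C)C)[N:7](C)[C:4](=[O:3])[C:6]1=[O:10]>>COC(=O)[C:1](/[C:8](OC(C)C)=[N:7]/C)=[C:6]=[O:10].[C-:4]#[O+:3]`, and where does this step stand in its class? Bonds to be made between atoms that stood apart: none. Bonds to be broken: N7-C4 and C4-C6. The step drawn here, read from left to right, is a loss of carbon monoxide from a pyrrole-2,3-dione to an imidoylketene.

The reactant `COC(=O)[C:1]1=[C:8](OC(C)C)[N:7](C)[C:4](=[O:3])[C:6]1=[O:10]` is a single five-membered ring that holds one nitrogen and four carbons. C1 and C8 share the double bond of that ring. C1 bears the methyl ester group, C8 bears the isopropoxy group through its oxygen, and N7 bears a methyl group. C4 and C6 are neighbours, each a carbonyl carbon, C4 with O3 and C6 with O10. C4 has three partners in the reactant: N7, C6 and O3.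

Once N7-C4 and C4-C6 are gone, O3 is the one partner left to C4. These two atoms make up the second product, carbon monoxide, `[C-:4]#[O+:3]`, drawn with a formal minus charge on C4 and a formal plus charge on O3. C4-O3 rises to a triple bond.

The ring is open in the other product, `C/[N:7]=[C:8](\OC(C)C)[C:1](=[C:6]=[O:10])C(=O)OC`, an imidoylketene. N7-C8 rises to a double bond, and N7 has C8 and its methyl group as its two partners. C1-C8 drops to a single bond. C6-C1 rises to a double bond. C6 has two partners in this product, C1 and O10, and it is double-bonded to each of them, which makes up the ketene end of the chain.

One set of geometries, optimised at B3LYP-D3(BJ)/def2-SVP, serves both levels; all energies are electronic energies in the gas phase; by reaction energy is meant the difference between the separate, relaxed molecules of the two sides. From B3LYP-D3(BJ)/def2-SVP to ωB97M-V/def2-TZVP this step's reaction energy goes from 41.4 kcal/mol to 30.3 kcal/mol, a shift of -11.1 kcal/mol. In this class, with 226 steps counted, the median shift is -10.5 kcal/mol, with eight of ten between -11.2 kcal/mol and -9.6 kcal/mol; this step, one of those counted, lies inside that span. With a further step of this class in hand, take 10.5 kcal/mol off its reaction energy at B3LYP-D3(BJ)/def2-SVP to estimate the one at ωB97M-V/def2-TZVP, with a margin of 0.9 kcal/mol, that span's farthest reach from its median; the margin is on the shift between the two levels alone, not on how accurate either level is. This step by the rule: 41.4 kcal/mol less 10.5 kcal/mol comes to 30.9 kcal/mol; the calculation at ωB97M-V/def2-TZVP has 30.3 kcal/mol, 0.6 kcal/mol away, inside the margin.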